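Let us start with what is drawn on the board. Both reactants are five-membered rings, `C[c:4]1[o:3][nH][c:1](=O)[c:9]1C` and `C[c:9]1[c:4](O)[o:3][nH][c:1]1=O`. In each, C1 is the carbonyl carbon, C9 carries a methyl group, and C4 is bonded to both C9 and the ring oxygen O3. The one change sits on C4 itself: a methyl group in one member, a hydroxy group in the other. C4 is an atom that gives up a bond. The ring splits into two fragments, as `C[c:4]1[o:3][nH][c:1](=O)[c:9]1C>>C[C:4]#[C:9]C.O=[C:1]1N[O:3]1` shows for the methyl case. C1-O3 forms, C1-C9 breaks, C4-O3 breaks, and the four reacting atoms make a ring of four at the transition state.

What would one expect from the drawings alone? The forecaster reasoned that a hydroxy group on C4 would feed its lone pair through the ring double bond toward the carbonyl group. It reasoned that two oxygens on one carbon would further stabilise that reactant. The forecaster thought that both benefits would be largely given up as C4 becomes an alkyne carbon. It thought that a hydroxy group would be poorly placed on a triple bond, while the methyl group was expected to be comfortable there. The forecaster concluded that the hydroxy member would start from a more stabilised reactant and head for a poorer alkyne.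

Now we need energies, and for those the level is ωB97M-V/def2-TZVP//B3LYP-D3(BJ)/def2-SVP in the gas phase and the energies are given in electronic energy, unless something else is named; a barrier is counted from the minimum at the reactant end of the path. On the order of the two barriers: the blind forecast that the methyl member would have the lower barrier holds: the barrier in electronic energy above the minimum at the reactant end of the path at ωB97M-V/def2-TZVP//B3LYP-D3(BJ)/def2-SVP in the gas phase for the methyl member, 107.6 kcal/mol, is lower than that for the hydroxy member, 110.0 kcal/mol. The calculation gives the difference directly: the barrier in electronic energy above the minimum at the reactant end of the path at ωB97M-V/def2-TZVP//B3LYP-D3(BJ)/def2-SVP in the gas phase of the hydroxy member lies 2.4 kcal/mol above that of the methyl member. On the size of that gap, the blind forecast of 4.0 kcal/mol for the gap by which the methyl member would lie below the other, both barriers taken in electronic energy above the minimum at the reactant end of the path at ωB97M-V/def2-TZVP//B3LYP-D3(BJ)/def2-SVP in the gas phase, came out 1.6 kcal/mol too large, which counts as a hit.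

Next we turn to the transition states, where by bond order is meant the Wiberg bond order in the IAO basis, by charge the IAO charge, at B3LYP-D3(BJ)/def2-SVP. We begin with the bond at the substituted carbon: at the transition state of the methyl member, C4-O3 is further along than C1-O3, and C4-O3 is further along than C1-O3 at the transition state of the hydroxy member. For the two bonds at C1, C1-O3 is further along than C1-C9 at the transition state of the methyl member, and at the transition state of the hydroxy member, C1-O3 is further along than C1-C9. Setting the members side by side, the two members are about the same in the share of its change in bond order that C1-O3 has made, the share of its change in bond order that C1-C9 has made, the share of its change in bond order that C4-O3 has made, the charge on C1 and the charge on O3, all at the transition state. According to the calculation, the transition state is late in both members. What differs is found on C4: the charge on C4 at the transition state of the methyl member, 0.19 e, is more negative than that at the transition state of the hydroxy member, 0.33 e. As for where the step ends, the reaction energy in electronic energy between the minima at the two ends of the path at ωB97M-V/def2-TZVP//B3LYP-D3(BJ)/def2-SVP in the gas phase for the hydroxy member, 81.3 kcal/mol, is higher than that for the methyl member, 69.6 kcal/mol.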